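Two bonds have to break in `COC[C@@]1(C(=O)OC)C[C@H:7]2[N:8]=[N:2][C@@H:1]1[CH:4]=[N:9]2>>COC[C@@]1(C(=O)OC)C[CH:7]=[N:9][CH:4]=[CH:1]1.[N:2]#[N:8]`: C1-N2 and N8-C7. Each of them joins a ring carbon to a nitrogen of the N2-N8 unit. The step drawn here, read from left to right, is a retro-Diels-Alder loss of dinitrogen from the bicyclic adduct of an azine and an alkene.

Take none of that on trust; walk around the drawing atom by atom. C1 and C7 are the bridgeheads of the bicyclic reactant, each carrying one hydrogen. Three bridges of two atoms each join them. One bridge is N2-N8, with N2 on C1 and N8 on C7. Another is the carbon C4 and the nitrogen N9, with C4 on C1 and N9 on C7. The third holds a methylene group next to C7 and, next to C1, a quaternary carbon that bears the ester group and the methoxymethyl group. Nothing in that third bridge breaks.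

Now check the bookkeeping on the right of the arrow. N2-N8 rises to a triple bond and leaves as dinitrogen. C1-C4 rises to a double bond, C7-N9 rises to a double bond, and N9-C4 drops to a single bond. C1, C4 and C7 each keep their one hydrogen. The ring that stays has six atoms and holds the ester group and the methoxymethyl group on one carbon.

A drawing carries neither energies nor distances along the way. Every figure from here on comes from the calculation, so its terms come now. What follows is electronic energy at B3LYP-D3(BJ)/def2-SVP in the gas phase wherever nothing else is named, with each barrier counted from the minimum at the reactant end of the path. Bond orders are Wiberg bond orders in the IAO basis and charges are IAO charges.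

How long are C1-N2 and N8-C7 on the climb, and where does the energy stand? At 26% of the stretch of the path in which the bonds change the electronic energy at B3LYP-D3(BJ)/def2-SVP in the gas phase is 7.9 kcal/mol above the minimum at the reactant end of the path, with C1-N2 at 1.86 Å (bond order 0.57), N8-C7 at 1.77 Å (0.61).

Where does the transition state lie? The transition state comes at 27% of the stretch of the path in which the bonds change.

How high is the barrier? The calculation puts on this step a barrier in electronic energy above the minimum at the reactant end of the path at B3LYP-D3(BJ)/def2-SVP in the gas phase that comes to 8.0 kcal/mol. Beside it stands a barrier in electronic energy above the minimum at the reactant end of the path at ωB97M-V/def2-TZVP//B3LYP-D3(BJ)/def2-SVP in the gas phase that comes to 11.4 kcal/mol.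

How much of the change in C1-N2 and N8-C7 has happened at the transition state? The two breaking bonds have made 39% of their change in bond order at the transition state, on average: by that measure (under 40% early, over 60% late) it is early; where it lies on the way, in per cent of the stretch, is another measure. The path has a single stage.

What remains of C1-N2 and N8-C7 on the descent? At 73% of the stretch of the path in which the bonds change the electronic energy at B3LYP-D3(BJ)/def2-SVP in the gas phase is 11.4 kcal/mol below the minimum at the reactant end of the path, with C1-N2 at 2.31 Å (bond order 0.11), N8-C7 at 2.27 Å (0.11). The point at 73% of that stretch is not the path's end: its energy stands 21.9 kcal/mol above the minimum at the product end of the path. The step as a whole carries a -33.3 kcal/mol reaction energy in electronic energy between the minima at the two ends of the path at B3LYP-D3(BJ)/def2-SVP in the gas phase.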